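`CC[C@@:5]1(C2CCC2)[CH2:7][C:4](=O)[O:2]1>>CC[C:5](C1CCC1)=[O:2].O=[C:4]=[CH2:7]`

`CC[C@@:5]1(c2cc(F)cc(F)c2)[CH2:7][C:4](=O)[O:2]1>>CC[C:5](c1cc(F)cc(F)c1)=[O:2].O=[C:4]=[CH2:7]`

Read from left to right, both reactions drawn here are of one class: each is a [2+2] cycloreversion of a beta-lactone to a ketene and a carbonyl compound.

What stays the same in the cyclobutyl member and the 3,5-difluorophenyl member is the core: a four-membered lactone ring with an ethyl group on its quaternary carbon. The ring atoms run O2, C4, C7, C5 and back to O2. C4 is the carbonyl carbon of the lactone and carries the exocyclic oxygen, C7 is a methylene carbon, and C5 is the quaternary carbon bonded to O2. C5 is drawn as a stereocentre in each reactant. Two bonds break in each reaction, C7-C5 and O2-C4. C7-C4 rises to a double bond, and C5-O2 rises to a double bond. The one group that is changed sits directly on C5, a reacting atom at which a ring bond breaks: a cyclobutyl ring joined through one of its carbons in the cyclobutyl member, and a phenyl ring with fluorine on both meta carbons in the 3,5-difluorophenyl member. Each reaction gives two molecules. One is ketene, built from C4, C7 and the exocyclic oxygen, and identical for the two members. The other is a ketone with C5 as its carbonyl carbon and O2 as its carbonyl oxygen: ethyl cyclobutyl ketone from the cyclobutyl member, ethyl 3,5-difluorophenyl ketone from the 3,5-difluorophenyl member.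

A barrier means, for both members, the height above the reactant at its lowest located minimum; no structure is optimised anew for the other kind of energy: geometries and harmonic frequencies are those of B3LYP-D3(BJ)/def2-SVP; at 1.0 kcal/mol or less a gap counts as too close to call; the barriers are told at B3LYP-D3(BJ)/def2-SVP, in the gas phase, all of them; for the free energies every molecule counts as an ideal gas at 1 atm and 298.15 K.

In electronic energy one finds a barrier of 50.4 kcal/mol for the cyclobutyl member and of 49.1 kcal/mol for the 3,5-difluorophenyl member, a gap of 1.3 kcal/mol with the 3,5-difluorophenyl member as the lower.

For the cyclobutyl member the barrier in free energy is 46.6 kcal/mol, for the 3,5-difluorophenyl member it is 46.0 kcal/mol; the gap, 0.6 kcal/mol, is too close to call.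

With the change of the kind of energy the cyclobutyl member's barrier moves by -3.8 kcal/mol and the 3,5-difluorophenyl member's by -3.1 kcal/mol; taken as the 3,5-difluorophenyl member's barrier less the cyclobutyl member's, the gap is -1.3 kcal/mol in electronic energy and -0.6 kcal/mol in free energy, a move of 0.7 kcal/mol.

Across 170 counted pairs of 138 reactions in this class, by size, the median move is 3.4 kcal/mol for a barrier and 0.5 kcal/mol for a gap, and eight gaps of ten move by 0.8 kcal/mol or less; where the gap is called in electronic energy, in 129 pairs, the order holds in free energy in 115, turns in none and is too close to call in 14; this pair is one of those counted.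

Where a further pair of the class comes in, the gap in electronic energy carries over to free energy as it is, within 0.8 kcal/mol in eight cases of ten; the barriers themselves move at least twice as far: 3.4 kcal/mol in the median against 0.5 kcal/mol; the 0.8 kcal/mol comes from the spread of the gaps' moves and holds nothing of the error of the harmonic treatment.

Worked on this pair: a move of 0.7 kcal/mol, within the 0.8 kcal/mol that eight of ten keep; the 3,5-difluorophenyl member has the lower barrier in electronic energy; in free energy the two are too close to call.

How often such an estimate holds was counted on some computed cases of the class; for further cases it may hold less often.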